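Notes on one skeletal reshuffle, for later. The forecaster could see the structures, the bonds that change, the level and the medium. It could see no number from the calculation: no energy, no length, no bond order.

The step as drawn: `[H]/N=[CH:8]\[NH:1]C/[C:9](N)=[CH:7]/N>>[H]/N=[CH:8]\[CH:7](N)[C:9]1(N)C[NH:1]1`.

Start on the left. N1 carries one hydrogen and sits between C8 and a methylene carbon. C8 carries a hydrogen and a double bond to an imine nitrogen. The methylene carbon is joined to C9, and C9 carries an amino group and a double bond to C7. C7 carries a hydrogen and a second amino group. On the right, C9, N1 and the methylene carbon make a three-membered ring, with the amino group still on C9. C7 now links that ring to C8, and the imine end stays on C8. So two bonds form, C8-C7 and N1-C9, and one breaks, N1-C8, while C9-C7 drops to a single bond. Read as a movement, the C8 unit passes from N1 to C7, and N1 closes onto C9, its neighbour across the methylene carbon.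

Now the forecast. The forecaster reasoned that the conjugation around C8 and N1 would have to be broken. The forecaster reasoned that the double bond between C9 and C7 would be sacrificed too. The forecaster argued that the three-membered ring would add its own cost. The forecaster judged that three bonds changing at once would need a tight geometry. The forecaster concluded that the step should be clearly uphill and that the barrier should be costly. The forecaster inferred that the transition state should resemble the product and should count as late. The forecaster pictured N1-C9 as nearly closed at that point, and the forecaster pictured N1-C8 as already stretched.

Now the calculation, energies to begin with. What follows is electronic energy at B3LYP-D3(BJ)/def2-SVP in the gas phase wherever nothing else is named, with each barrier counted from the minimum at the reactant end of the path. Across the whole step, the calculation has a reaction energy of 29.0 kcal/mol in electronic energy between the minima at the two ends of the path at B3LYP-D3(BJ)/def2-SVP in the gas phase. For the climb itself, one estimate is a barrier in electronic energy above the minimum at the reactant end of the path at M06-2X/def2-TZVP//B3LYP-D3(BJ)/def2-SVP in the gas phase that comes to 72.2 kcal/mol. Alongside it stands a barrier in electronic energy above the minimum at the reactant end of the path at ωB97M-V/def2-TZVP//B3LYP-D3(BJ)/def2-SVP in the gas phase that comes to 69.8 kcal/mol. Then comes a barrier in electronic energy above the minimum at the reactant end of the path at B3LYP-D3(BJ)/def2-SVP in the gas phase that comes to 69.5 kcal/mol. The blind forecast of 45.0 kcal/mol for the barrier in electronic energy above the minimum at the reactant end of the path at B3LYP-D3(BJ)/def2-SVP in the gas phase came out 24.5 kcal/mol too low.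

On to the saddle point. The reacting atoms there form a ring of four atoms. The optimised structure has a single imaginary frequency of 580i cm-1. Of the stretching of the three forming and breaking bonds in the imaginary mode, N1-C8 makes up 81%.

The bond that breaks is the place to start on lengths: the path opens with N1-C8 measuring 1.38 Å at the reactant end of the path. At the saddle point the calculation has N1-C8 measuring 1.88 Å at the transition state. The forecast of 2.05 Å for N1-C8 came out 0.17 Å too long.

The new ring bond comes next, and the computed saddle point has N1-C9 measuring 2.21 Å. The forecast of 1.90 Å for N1-C9 came out 0.31 Å too short. The path closes with N1-C9 measuring 1.47 Å at the product end of the path.

The third bond, the one that joins the two carbons, shows C8-C7 measuring 1.61 Å at the transition state, and the path closes with C8-C7 measuring 1.51 Å at the product end of the path.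

Lengths alone leave open how much bonding is there. The bond orders are of Wiberg's kind, in the IAO basis and the charges are IAO charges. At the saddle point the changing bonds carry a bond order of 0.83 for C8-C7 at the transition state, a bond order of 0.50 for N1-C8 and a bond order of 0.20 for N1-C9. The drawn double bond has a bond order of 1.04 for C9-C7.

Charges on the ring-closing pair: the path opens with N1 with a charge of -0.35 e at the reactant end of the path, and the saddle point has N1 with a charge of -0.54 e at the transition state. Its partner opens with C9 with a charge of 0.07 e at the reactant end of the path and reaches C9 with a charge of 0.23 e at the transition state.

How far has each bond come? C8-C7 has made 84% of its change in bond order. N1-C8 has made 57% of its change in bond order. N1-C9 has made 20% of its change in bond order. Along the path the bonds change in one stage, and the saddle point has a synchronicity of 0.69 at the transition state. The three forming and breaking bonds have made 54% of their change in bond order on average at the transition state. The blind forecast that the transition state would be late does not hold: the transition state is central.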